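`CC[S+:3]([CH2:2][CH3:4])[CH-:6]C(C)(C)C>>[CH2:4]=[CH2:2].CC[S:3][CH2:6]C(C)(C)C`

`CC[S+:3]([CH2:2][CH3:4])[CH-:6]c1c(F)c(F)c(F)c(F)c1F>>[CH2:4]=[CH2:2].CC[S:3][CH2:6]c1c(F)c(F)c(F)c(F)c1F`

Each of the two reactions drawn here, read from left to right, is an alpha',beta elimination of a free sulfonium ylide over five centres, the ylide carbon taking the beta hydrogen, giving an alkene and a sulfide.

The single change between the two: the group on C6 is tert-butyl in the tert-butyl member and pentafluorophenyl in the pentafluorophenyl member, and every other atom is drawn alike. Each reactant is a sulfonium ylide. S3 carries a formal plus charge and two ethyl groups, and C6, bonded to S3, carries a formal minus charge, one hydrogen and the varied group. One ethyl group does the reacting: C2 is its methylene carbon, bonded to S3, and C4 is its methyl carbon, which carries H4. The other ethyl group has no bond that changes.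

The bond changes are the same in both members: H4-C6 forms, H4-C4 breaks, C2-S3 breaks, and C4-C2 rises to a double bond. The five centres are C6, S3, C2, C4 and H4.

The varied group sits directly on C6, an atom that gains a bond. In the tert-butyl member, C6 is joined to a carbon bearing three methyl groups. In the pentafluorophenyl member, C6 is joined to a six-membered ring whose other five carbons each bear a fluorine. No bond inside either group changes as drawn.

The products are ethene, from C2 and C4, and a neutral sulfide. In the sulfide, S3 is bonded to the untouched ethyl group and to C6, which holds two hydrogens, the former H4 among them, and the varied group.

The barriers are given in electronic energy, all of them at B3LYP-D3(BJ)/def2-SVP; no lower barrier is named where the two lie within 1.0 kcal/mol; one set of geometries, from the gas phase, serves both media; both members' barriers are counted from the reactant at its lowest located minimum.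

The tert-butyl member comes to a barrier of 8.9 kcal/mol in the gas phase, the pentafluorophenyl member to one of 13.8 kcal/mol: the two lie 4.9 kcal/mol apart, and the tert-butyl member has the lower barrier.

In a conductor-like polarizable continuum model of toluene, the tert-butyl member has a barrier of 9.4 kcal/mol and the pentafluorophenyl member one of 15.3 kcal/mol; the tert-butyl member's is the lower by 5.9 kcal/mol.

Between the gas phase and the conductor-like model of toluene the two barriers move by +0.5 kcal/mol (the tert-butyl member) and +1.5 kcal/mol (the pentafluorophenyl member): the gap (the pentafluorophenyl member's barrier less the tert-butyl member's) goes from +4.9 kcal/mol to +5.9 kcal/mol and so moves by 1.0 kcal/mol.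

Taking the counted pairs of the class together, 51 pairs of 49 reactions, a gap moves by 0.1 kcal/mol in the median where a barrier moves by 0.6 kcal/mol (sizes alone), and by 0.5 kcal/mol or less in eight pairs of ten; where the gap is called in the gas phase, in 17 pairs, the order holds in the conductor-like model of toluene in 15, turns in none and is too close to call in 2; this pair is one of those counted.

Should a further pair of this class come up, the estimate of the gap in the conductor-like model of toluene is the gap in the gas phase, to within 0.5 kcal/mol in eight cases of ten; a barrier by itself moves by 0.6 kcal/mol in the median, at least twice as far as a gap (0.1 kcal/mol); what is counted is what the change of medium does to a pair's gap, not the error of the continuum model.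

Here the gap moves by 1.0 kcal/mol, which is beyond the allowance of 0.5 kcal/mol; the tert-butyl member has the lower barrier in the gas phase and in the conductor-like model of toluene alike: the order holds.

How often such an estimate holds was counted on some computed cases of the class; for further cases it may hold less often.

With the geometries unchanged, a better level, ωB97M-V/def2-TZVP, gives gas-phase barriers of 17.1 kcal/mol for the tert-butyl member and 23.1 kcal/mol for the pentafluorophenyl member.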